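`[H]/N=[C:6](N)\[C:8](=N/[H])[NH:1][C:7](C)=O`

Four atoms, C6, C7, C8 and N1, make up the ring of reacting atoms at the saddle point of this step: `[H]/N=[C:6](N)\[C:8](=N/[H])[NH:1][C:7](C)=O>>[H]/N=[C:6](/N)[C:7](C)=O.N=[C:8]=[NH:1]`. A carbon-carbon bond forms, a carbon-carbon bond breaks, a carbon-nitrogen bond breaks and a carbon-nitrogen single bond becomes a double bond: this step and the other members of its class, steps that start from one molecule, taken from two public data sets and computed anew, share this pattern of bonds. Membership goes by the changing bonds and by which of them share an atom, not by what else the molecule bears; the largest member has 10 non-hydrogen atoms.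

What is the starting molecule? `[H]/N=[C:6](N)\[C:8](=N/[H])[NH:1][C:7](C)=O` is one open chain built on the bond C8-C6, which joins two carbons that each carry a double bond to a nitrogen bearing one hydrogen. C6 also bears an amino group. C8 also bears N1, a nitrogen with one hydrogen of its own. N1 is the amide nitrogen of an acetyl group, whose carbonyl carbon is C7, with its oxygen and its methyl group.

Which bonds change? C8-C6 breaks and N1-C7 breaks. C7-C6 forms, and N1-C8 rises to a double bond.

What comes out? The one molecule gives two. In `[H]/N=[C:6](/N)[C:7](C)=O` the new bond is C7-C6, and C6 now bears the acetyl group beside its amino group and its double-bonded nitrogen. In `N=[C:8]=[NH:1]` C8 stands between two nitrogens, joined to each by a double bond.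

The two barriers told here count from the minimum at the reactant end of the path; in this class one molecule passes through the saddle point; all at B3LYP-D3(BJ)/def2-SVP in the gas phase, the geometries and harmonic frequencies too. Zero-point energy is what a molecule's vibrations keep at absolute zero; a barrier takes in its change from starting point to saddle point. A correction of -4.0 kcal/mol leads from this step's barrier of 81.3 kcal/mol in electronic energy to 77.3 kcal/mol with zero-point energy. The class is counted over 151 steps: their median correction is -3.2 kcal/mol, and four in five of them fall between -4.2 kcal/mol and -2.4 kcal/mol; the step told here lies inside that range. Taking 3.2 kcal/mol off the electronic barrier of each of these steps gave the one with zero-point energy to within 1.0 kcal/mol in at least four cases in five: the margin to keep. Tried on this step: 81.3 kcal/mol with 3.2 kcal/mol taken off comes to 78.1 kcal/mol; the calculation gives 77.3 kcal/mol: 0.8 kcal/mol off, inside the margin.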